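The forecaster could see the two drawn structures, `[H]/N=C\[N:2](N)[O:7][CH:1](C)C` and `[H]/N=C\[N+:2](N)([O-:7])[CH:1](C)C`, and the list of bonds that change; it could see no energy, no length and no geometry of the saddle point. The drawings themselves say this. The isopropyl carbon C1 is bonded to O7 in the reactant and to N2 in the product. C1-O7 breaks and C1-N2 forms, while the bond between N2 and O7 is present on both sides. N2 keeps its amino group and its imine carbon, and in the product it carries a formal positive charge, with a formal negative charge on O7.

From this the forecaster reasoned that C1 would have to bridge N2 and O7 at once in a triangle of three atoms. It pictured the migrating carbon as close to a planar cation between the two heteroatoms, and it thought that the two methyl groups would steady the partial positive charge. The forecaster argued that the product, with separated charges and no surroundings to support them, should lie above the neutral reactant, so the transition state should look like the product. The forming bond was accordingly expected to be the tighter of the two partial bonds at the saddle point. For the barrier, the forecaster judged that a shift through such a triangle would be costly in itself, and it expected the cost of reaching the charged product to come on top.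

The geometry comes before any energy. In the optimised structures, the breaking bond starts with C1-O7 at 1.45 Å at the reactant end of the path and the new bond ends with C1-N2 at 1.56 Å at the product end of the path. Between these ends lies a saddle point with a single imaginary frequency of 791i cm-1. There the forming contact appears as C1-N2 at 1.93 Å at the transition state. On that distance, the forecast of 1.90 Å for C1-N2 is 0.03 Å shorter than the calculated value and counts as a hit. The departing contact stands as C1-O7 at 2.00 Å. The forecast of 2.00 Å for C1-O7 is exactly the calculated value and counts as a hit.

How far each bond has changed needs a definition: charges are IAO charges and bond orders are Wiberg bond orders in the IAO basis, at B3LYP-D3(BJ)/def2-SVP. By this count, C1-N2 has covered 47% of the way to its product bond order at the transition state, and C1-O7 has covered 74% of the way to its product bond order. Over both bonds, the two forming and breaking bonds have made 60% of their change in bond order on average. As for the place of the saddle point along the path, the blind forecast that the transition state would be late holds: the transition state is late.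

The charges can be followed on the oxygen atom, which goes from O7 with a charge of -0.33 e at the reactant end of the path to O7 with a charge of -0.62 e at the transition state.

The energies remain, and their convention is stated once: what follows is electronic energy at M06-2X/def2-TZVP on geometries from B3LYP-D3(BJ)/def2-SVP in the gas phase wherever nothing else is named, with each barrier counted from the minimum at the reactant end of the path. The computed path connects its two minima with a reaction energy in electronic energy between the minima at the two ends of the path at M06-2X/def2-TZVP//B3LYP-D3(BJ)/def2-SVP in the gas phase that comes to 15.8 kcal/mol. The dependence on the functional is documented as well: on the geometries optimised at B3LYP-D3(BJ)/def2-SVP, the saddle point's and those of the minima on both sides, the barrier in electronic energy above the minimum at the reactant end of the path in the gas phase comes to 71.1 kcal/mol at B3LYP-D3(BJ)/def2-SVP, 70.3 kcal/mol at ωB97M-V/def2-TZVP and 73.1 kcal/mol at M06-2X/def2-TZVP. With regard to the height of the saddle point, the blind forecast of 52.0 kcal/mol for the barrier in electronic energy above the minimum at the reactant end of the path at M06-2X/def2-TZVP//B3LYP-D3(BJ)/def2-SVP in the gas phase lies 21.1 kcal/mol under the calculated value.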